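`[CH:7]#[N+:8][CH2-:2].Fc1cccc([C:6]#[CH:1])c1>>Fc1cccc([C:6]2=[CH:1][CH2:2][N:8]=[CH:7]2)c1`

`c1ccc([C:7]#[N+:8][CH2-:2])cc1.Fc1cccc([C:6]#[CH:1])c1>>Fc1cccc([C:6]2=[CH:1][CH2:2][N:8]=[C:7]2c2ccccc2)c1`

The two reactions shown share their class: either one, taken from left to right as drawn, is a 1,3-dipolar cycloaddition of a nitrile ylide to an alkyne.

The single change between the two structures is the group on C7: the hydrogen member carries a hydrogen atom there, the phenyl member a phenyl ring. On the left-hand side of each reaction stand two molecules. One is the nitrile ylide, in which C7 is triply bonded to N8 and N8 is singly bonded to the methylene carbon C2; N8 bears a formal positive charge and C2 a formal negative charge. The other is the alkyne, with a hydrogen atom on its terminal carbon C1 and a meta-fluorinated benzene ring on C6. On the right-hand side stands one molecule, built on a five-membered ring of C6, C1, C2, N8 and C7, with no formal charges. The right-hand side has two bonds that the left-hand side lacks, C7-C6 and C2-C1, and these close the ring. C6-C1, a triple bond on the left-hand side, is a double bond on the right-hand side. The triple bond between carbon and nitrogen in the ylide likewise stands as a double bond in the ring. No connection between two atoms of the left-hand side is gone. The changed group sits directly on C7, an atom whose bonds change, on both sides: on the left-hand side at the end of the triple bond to nitrogen, on the right-hand side on the ring atom between N8 and C6.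

A difference of 1.0 kcal/mol or less is too close to call; above that, the lower reaction energy is the more negative or less positive one; in the solvent model no structure is relaxed again: reactants and products stand as optimised in the gas phase; only the medium changes; the reaction energies stay electronic and at B3LYP-D3(BJ)/def2-SVP; both reaction energies are defined alike: the difference between the separate, relaxed molecules of the two sides, with the left-hand side subtracted.

For the reaction energy in the gas phase the calculation returns -92.2 kcal/mol for the hydrogen member and -91.3 kcal/mol for the phenyl member; with a difference of 0.9 kcal/mol no lower member is named.

In a conductor-like polarizable continuum model of acetonitrile, -91.6 kcal/mol is computed as the reaction energy of the hydrogen member, -90.5 kcal/mol as that of the phenyl member; the difference comes to 1.1 kcal/mol, and the lower value belongs to the hydrogen member.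

On paper, the phenyl member's reaction forwards and the hydrogen member's backwards add up to an exchange, whose energy is the phenyl member's reaction energy less the hydrogen member's.

As the medium changes, the hydrogen member's reaction energy shifts by +0.6 kcal/mol, the phenyl member's by +0.8 kcal/mol; the difference between the two changes by 0.2 kcal/mol, from +0.9 kcal/mol to +1.1 kcal/mol.

For 175 pairs from 187 reactions of the class, a reaction energy shifts by 1.0 kcal/mol in the median, a difference by 0.3 kcal/mol (sizes only); eight in ten differences change by 0.6 kcal/mol at most; 99 pairs can be ranked in the gas phase, and in the conductor-like model of acetonitrile the ranking is unchanged in 87, reversed in none and lost, as too close, in 12; this pair was itself counted.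

In the case of one more pair from this class, the difference in the gas phase is kept as the estimate in the conductor-like model of acetonitrile, with 0.6 kcal/mol either way covering eight cases out of ten; in 87 of the 99 ranked pairs the lower member stays the same; for a single reaction energy the median shift is 1.0 kcal/mol, two times the difference's 0.3 kcal/mol or more; agreement between the two settings is counted; the accuracy of the continuum model is a separate matter.

For this pair the rule is off by 0.2 kcal/mol, a miss within the 0.6 kcal/mol that covers eight pairs in ten; the call is too close in the gas phase; in the conductor-like model of acetonitrile the lower reaction energy belongs to the hydrogen member.

How often such an estimate holds was counted on some computed cases of the class; for further cases it may hold less often.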